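I read the bonds off the drawing: `C1CC1[N+:3](=[CH2:1])[O-:8].Clc1cccc([C:5]#[CH:6])c1>>Clc1cccc([C:5]2=[CH:6][O:8][N:3](C3CC3)[CH2:1]2)c1`. Two bonds form, C1-C5 and O8-C6. C1-N3 drops to a single bond. C5-C6 goes from a triple bond to a double bond.

Now I check what carries these atoms. C1 is a methylene end on N3. N3 bears the formal plus charge and a cyclopropyl group, and O8 bears the formal minus charge. C6 is the alkyne end with its hydrogen, and C5 carries the chlorophenyl ring. The new ring runs C1, N3, O8, C6, C5, so it has five atoms. Both formal charges are gone in the product.

As drawn, from left to right, this step is a 1,3-dipolar cycloaddition of a nitrone to an alkyne.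

I put my questions down. How high is the saddle point of this step? What happens to that height when I change the kind of energy? Where does the step end?

I fix the convention now: unless the sentence names something else, read every energy as electronic energy at ωB97M-V/def2-TZVP on geometries from B3LYP-D3(BJ)/def2-SVP in the gas phase and every barrier as measured from the separated molecules.

The calculation places the saddle point at a barrier of 14.1 kcal/mol at ωB97M-V/def2-TZVP//B3LYP-D3(BJ)/def2-SVP in the gas phase, in electronic energy, above the separated molecules. That is my starting number.

Zero-point energy is my next term. With it I have a barrier of 15.0 kcal/mol at ωB97M-V/def2-TZVP//B3LYP-D3(BJ)/def2-SVP in the gas phase, in electronic energy with zero-point energy, above the separated molecules. I check the same move as a shift: the barrier, counted from the separated molecules, moves by 0.9 kcal/mol when electronic energy with zero-point energy takes the place of electronic energy at B3LYP-D3(BJ)/def2-SVP in the gas phase: the two values count as about the same.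

Enthalpy comes next, and I write down a barrier of 14.8 kcal/mol at ωB97M-V/def2-TZVP//B3LYP-D3(BJ)/def2-SVP in the gas phase, in enthalpy, above the separated molecules.

Now I turn to free energy. In its harmonic form, I arrive at a barrier of 26.8 kcal/mol at ωB97M-V/def2-TZVP//B3LYP-D3(BJ)/def2-SVP in the gas phase, in free energy (harmonic, 1 atm), above the separated molecules. As a shift, the barrier, counted from the separated molecules, rises by 12.7 kcal/mol when free energy (harmonic, 1 atm) takes the place of electronic energy at B3LYP-D3(BJ)/def2-SVP in the gas phase.

The low modes are my next switch. Treating them after Grimme, I get a barrier of 28.4 kcal/mol at ωB97M-V/def2-TZVP//B3LYP-D3(BJ)/def2-SVP in the gas phase, in free energy (low modes after Grimme, 1 atm), above the separated molecules.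

One choice remains, the standard state. A standard state is the reference at which every species is counted when a free energy is quoted, and for dissolved species that reference is a fixed concentration.

I move the harmonic free energy to that concentration reference and note a barrier of 24.9 kcal/mol at ωB97M-V/def2-TZVP//B3LYP-D3(BJ)/def2-SVP in the gas phase, in free energy (harmonic, 1 M), above the separated molecules. I do the same for the Grimme treatment and note a barrier of 26.5 kcal/mol at ωB97M-V/def2-TZVP//B3LYP-D3(BJ)/def2-SVP in the gas phase, in free energy (low modes after Grimme, 1 M), above the separated molecules.

That finishes the saddle point, and I go on to the end of the path.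

The step ends with a -40.9 kcal/mol reaction energy at B3LYP-D3(BJ)/def2-SVP in the gas phase, in electronic energy, between the minima at the two ends of the path.

It also ends with a -42.6 kcal/mol reaction energy at ωB97M-V/def2-TZVP//B3LYP-D3(BJ)/def2-SVP in the gas phase, in electronic energy, between the minima at the two ends of the path.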